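The bonds that have to be broken in `Fc1ccccc1[C:10]1=[C:7](Cl)[C:1](=[O:8])[C:9](=[O:6])[O:5]1>>[O+:6]#[C-:9].Fc1ccccc1[C:10](=[O:5])[C:7](Cl)=[C:1]=[O:8]` are O5-C9 and C9-C1; the drawing marks none as made. The step drawn here, read from left to right, is a loss of carbon monoxide from a furan-2,3-dione to an alpha-oxoketene. The reactant is a five-membered ring of O5, C9, C1, C7 and C10. C9 is a carbonyl carbon, bearing O6 and bonded in the ring to O5 and C1. C1 is a second carbonyl carbon, bearing O8 and bonded to C7. C7 carries chlorine and is doubly bonded to C10, and C10 carries a phenyl ring with fluorine at the ortho position and is bonded to O5. C9 and O6 separate as carbon monoxide. C9-O6 rises to a triple bond, drawn with a formal negative charge on C9 and a formal positive charge on O6. The remaining ring atoms open into the chain O5, C10, C7, C1, which ends in O8. O5-C10 rises to a double bond, and C10 is a ketone carbon in the product. C7-C10 drops to a single bond. C1-C7 rises to a double bond, and C1 is the ketene carbon, with double bonds drawn to C7 and O8. Every barrier is taken from the reactant at its lowest located minimum; the structures are the gas-phase ones throughout, and a solvent model is laid on them in single-point calculations; all barriers rest on electronic energies from B3LYP-D3(BJ)/def2-SVP. In the gas phase this step's barrier is 32.6 kcal/mol; in a conductor-like polarizable continuum model of acetonitrile it is 35.5 kcal/mol, and the shift is +2.9 kcal/mol. With 368 steps of this class counted, eight of ten shifts lie from +1.8 kcal/mol to +3.7 kcal/mol, around a median of +3.1 kcal/mol; this step belongs to those counted and lies within that span. When a further step of the class is taken up, add 3.1 kcal/mol to its barrier in the gas phase to estimate the one in the conductor-like model of acetonitrile, plus or minus 1.3 kcal/mol, the span's greatest distance from the median; the margin is as wide as the shift scatters in the class and says nothing of a model's accuracy. With this step's own numbers the rule reads 32.6 kcal/mol plus 3.1 kcal/mol, or 35.7 kcal/mol, and the calculation in the conductor-like model of acetonitrile has 35.5 kcal/mol; the gap, 0.2 kcal/mol, lies inside the margin; with nothing added the gap would be 2.9 kcal/mol.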